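The question: for the step `CN(C)C(=O)[C:5]([S:8][CH2:6][CH:2]=[CH2:9])=[CH2:4]>>CN(C)C(=O)[C:5](=[S:8])[CH2:4][CH2:9][CH:2]=[CH2:6]`, which bonds change, where does the transition state lie, and how high is the barrier?

Read the reactant starting from sulfur. S8 carries two carbon groups. On one side stands C6, a methylene carbon joined to C2, and C2 holds a double bond to the terminal methylene C9. On the other side stands C5, which holds a double bond to the terminal methylene C4 and also carries the dimethylamide group through its carbonyl carbon. C4 and C9 are the two ends of a chain of six atoms, which runs C4, C5, S8, C6, C2, C9.

In the product C4 and C9 are joined, S8 is bonded to C5 alone, and C6 is a terminal methylene double-bonded to C2. The dimethylamide group stands on C5 on both sides of the arrow. So C4-C9 forms and S8-C6 breaks. In the same step, C5-S8 rises to a double bond and C6-C2 rises to a double bond, and C4-C5 drops to a single bond and C2-C9 drops to a single bond.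

The step drawn here, read from left to right, is a Claisen-type [3,3]-sigmatropic rearrangement of an allyl vinyl or allyl aryl ether, sulfide or amine.

Barriers are counted from the minimum at the reactant end of the path; unless something else is named they are given in electronic energy, in the gas phase, at B3LYP-D3(BJ)/def2-SVP. The bond orders are of Wiberg's kind, in the IAO basis.

The atoms to look at are C4 and C9, and S8 and C6. In the calculation, at 1% of the stretch of the path in which the bonds change the electronic energy at B3LYP-D3(BJ)/def2-SVP in the gas phase is 4.2 kcal/mol above the minimum at the reactant end of the path, with C4-C9 at 2.72 Å (bond order 0.05), S8-C6 at 1.92 Å (0.89).

Where on the path does the transition state lie? The transition state comes at 46% of the stretch of the path in which the bonds change. How far have the bond changes come at that point? Judged by how far the bond changes have come at the transition state, 48% on average (under 40% early, over 60% late), the transition state is central; the per cent of the stretch says where it lies on the way, which is another measure. The optimised saddle point has the six atoms of the reacting ring in a chair. Along the path the bonds change in one stage.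

How high does the saddle point stand above the reactant minimum? The climb comes out as a barrier of 15.8 kcal/mol in electronic energy above the minimum at the reactant end of the path at B3LYP-D3(BJ)/def2-SVP in the gas phase. Beside it stands a barrier of 22.5 kcal/mol in electronic energy above the minimum at the reactant end of the path at ωB97M-V/def2-TZVP//B3LYP-D3(BJ)/def2-SVP in the gas phase.

The bonds to look at on the product side of the saddle point are again C4-C9 and S8-C6. At 75% of the stretch of the path in which the bonds change the electronic energy at B3LYP-D3(BJ)/def2-SVP in the gas phase is 5.3 kcal/mol above the minimum at the reactant end of the path, with C4-C9 at 1.67 Å (bond order 0.85), S8-C6 at 2.56 Å (0.16).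

The point at 75% of that stretch is not the path's end: its energy stands 9.7 kcal/mol above the minimum at the product end of the path. The step has a reaction energy in electronic energy between the minima at the two ends of the path at B3LYP-D3(BJ)/def2-SVP in the gas phase that comes to -4.4 kcal/mol.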